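The groups on and next to the reacting atoms can be read off the reaction as drawn, `C[C:12]1=[CH:3][CH:8]=[C:5](C(F)(F)F)[CH2:7][CH2:10]1.Cl[C:1]#[CH:2]>>C[c:12]1[cH:3][cH:8][c:5](C(F)(F)F)[cH:7][cH:10]1.Cl[CH:1]=[CH2:2]`. As drawn, from left to right, this step is a transfer of two hydrogens from a cyclohexadiene to an alkyne, drawn as one step. The six-membered ring of `C[C:12]1=[CH:3][CH:8]=[C:5](C(F)(F)F)[CH2:7][CH2:10]1` holds two neighbouring methylene carbons, C7 and C10, and two double bonds, C12-C3 and C8-C5, joined through C3-C8. C7 stands next to C5, which bears the trifluoromethyl group; C10 stands next to C12, which bears the methyl group. The alkyne `[CH:2]#[C:1]Cl` has chlorine on C1 and hydrogen on C2. Two bonds break, H7-C7 and C10-H10, one at each methylene carbon. Two bonds form, H7-C2 and H10-C1, one at each alkyne carbon. New in `C[c:12]1[cH:3][cH:8][c:5](C(F)(F)F)[cH:7][cH:10]1` is the benzene ring, in which C7 and C10 each bear one hydrogen and C7-C10 gains double-bond character. New in `[CH2:2]=[CH:1]Cl` is the C2-C1 double bond, in place of the triple bond of the alkyne; C1 now bears chlorine and the former H10, and C2 bears two hydrogens, the former H7 among them. Both barriers are electronic energies in the gas phase, counted from the separated molecules, on geometries from B3LYP-D3(BJ)/def2-SVP. Between B3LYP/def2-SVP and B3LYP-D3(BJ)/def2-SVP this step's barrier moves by -6.1 kcal/mol: from 27.2 kcal/mol to 21.1 kcal/mol. Computed alike, 46 steps of its class show a median move of -5.3 kcal/mol; the middle eight tenths reach from -6.9 kcal/mol to -4.4 kcal/mol: this step lies inside that span. On a next step computed alike the B3LYP/def2-SVP barrier and the class's median together estimate the barrier that B3LYP-D3(BJ)/def2-SVP would give, allowance 1.6 kcal/mol: for eight of ten or more of the counted steps the allowance was enough. Left as they are, this step's two barriers are 6.1 kcal/mol apart; with the median added the sum reads 21.9 kcal/mol and misses by 0.8 kcal/mol: within the allowance. None of the 46 steps counted is this step. This step's barrier is better taken from ωB97M-V/def2-TZVP, which on the same geometries gives 32.4 kcal/mol.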